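Student: How far does the barrier of this fragmentation depend on the level at which it is evaluated?

Tutor: Let us read the step off its structures before any energy comes in. The reactant is `N[O:9]/[CH:6]=[C:8](/O)[CH:4]=O`. C6 and C8 are joined by a double bond. C6 carries a hydrogen and the oxygen O9, and O9 in turn bears an amino group. C8 carries a hydroxyl group and the formyl carbon C4, which holds its own carbonyl oxygen and a hydrogen. The products are `O[C:8]#[CH:6]` and `N[O:9][CH:4]=O`. In the one, C6 and C8 remain bonded and the hydroxyl group stays on C8; in the other, O9 with its amino group sits on the formyl carbon C4.

From that comparison the bond changes can be named. C4-O9 forms. C8-C4 breaks, and C6-O9 breaks. The carbon-carbon double bond left between the two fragments' departure points is drawn as a triple bond in the product. The four atoms involved, C4, C8, C6 and O9, make up a ring of four atoms at the saddle point.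

Now the questions. How high is the barrier for such an exchange? What does the dispersion term contribute to it? And what does evaluating the same optimised saddle point and minima at another level do to the number?

To speak about energies we need a convention: the level is B3LYP-D3(BJ)/def2-SVP in the gas phase and the energies are given in electronic energy, unless something else is named; a barrier is counted from the minimum at the reactant end of the path.

The shifts come before the barriers themselves. Starting with the dispersion term, at B3LYP-D3(BJ)/def2-SVP, in electronic energy, the D3(BJ) dispersion term moves the barrier, counted from the minimum at the reactant end of the path, by 0.5 kcal/mol, which counts as about the same. Turning next to the other level, set against B3LYP-D3(BJ)/def2-SVP, M06-2X/def2-TZVP//B3LYP-D3(BJ)/def2-SVP raises the barrier, counted from the minimum at the reactant end of the path, by 3.6 kcal/mol, both in electronic energy in the gas phase.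

With the shifts in hand, here are the barriers in that order of levels: the barrier in electronic energy above the minimum at the reactant end of the path in the gas phase, always with the saddle point and the minima on both sides as optimised at B3LYP-D3(BJ)/def2-SVP, comes to 83.6 kcal/mol at B3LYP-D3(BJ)/def2-SVP, 84.2 kcal/mol at B3LYP/def2-SVP and 87.2 kcal/mol at M06-2X/def2-TZVP.

You also asked where the products lie. For the geometry's own level the calculation finds a 28.9 kcal/mol reaction energy in electronic energy between the minima at the two ends of the path at B3LYP-D3(BJ)/def2-SVP in the gas phase. With the dispersion term left out, the result is a 27.6 kcal/mol reaction energy in electronic energy between the minima at the two ends of the path at B3LYP/def2-SVP//B3LYP-D3(BJ)/def2-SVP in the gas phase. The remaining single-point evaluation yields a 25.2 kcal/mol reaction energy in electronic energy between the minima at the two ends of the path at M06-2X/def2-TZVP//B3LYP-D3(BJ)/def2-SVP in the gas phase.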